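Seeing the structures, `COC(=O)[C@H:1](C(C)C)[C:6](=O)[N:8]=[N+:5]=[N-:7]>>COC(=O)[C@H:1](C(C)C)[N:8]=[C:6]=O.[N:5]#[N:7]`, the first thought goes to the carbon that has to move. The step drawn here, read from left to right, is a Curtius rearrangement. A chemist holding only this drawing wants three things from it: the height of the barrier, the lengths of the changing bonds at the saddle point, and the overall look of that saddle point.

Start with what the drawing shows. C1 carries a hydrogen, an isopropyl group and the ester group, and it is joined to C6, the carbonyl carbon. C6 is joined to N8, and N8 opens the chain of three nitrogens, N8, N5 and N7. To get from left to right, C1-N8 forms, C1-C6 breaks and N8-N5 breaks. N5 and N7 leave as dinitrogen, while C6 stays on N8 and keeps its oxygen.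

The forecaster reasoned that C1 would shift from C6 to N8 as the dinitrogen departed, all in one step. The groups on C1 were thought to pull in opposite directions. The forecaster argued that the isopropyl group would help the shift by releasing electrons. The forecaster argued that the ester group would work against the shift by withdrawing them. The forecaster judged that the two effects would roughly offset, and it concluded that the height of the barrier would owe little to either group. At the saddle point the forecaster expected C1-C6 to be well on its way to breaking, with C1 only starting to bond to N8. The forecaster expected N8-N5 to be lengthened but far from broken, and it reasoned that the dinitrogen would be only partly released during the migration. The forecaster concluded that solid progress in the carbon shift and moderate progress in nitrogen loss would make a central transition state.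

Now the calculation, and the height of the climb. What follows is electronic energy at ωB97M-V/def2-TZVP on geometries from B3LYP-D3(BJ)/def2-SVP in the gas phase wherever nothing else is named, with each barrier counted from the minimum at the reactant end of the path. As a side check on the surroundings, going from the gas phase to a conductor-like polarizable continuum model of acetonitrile at B3LYP-D3(BJ)/def2-SVP, in electronic energy, lowers the barrier, counted from the reactant at its lowest located minimum, by 1.1 kcal/mol. As a second check, going from the gas phase to the SMD (solvation model based on density) continuum model of toluene at B3LYP-D3(BJ)/def2-SVP, in electronic energy, moves the barrier, counted from the reactant at its lowest located minimum, by 0.1 kcal/mol, which counts as about the same. Across the levels tried, the barrier in electronic energy above the minimum at the reactant end of the path in the gas phase, always with the saddle point and the minima on both sides as optimised at B3LYP-D3(BJ)/def2-SVP, comes to 34.4 kcal/mol at B3LYP-D3(BJ)/def2-SVP, 29.8 kcal/mol at B3LYP-D3(BJ)/6-31G(d), 39.5 kcal/mol at PBE0-D3(BJ)/def2-SVP, 37.3 kcal/mol at ωB97X-D/def2-SVP and 26.5 kcal/mol at ωB97M-V/def2-TZVP. The blind forecast of 27.0 kcal/mol for the barrier in electronic energy above the minimum at the reactant end of the path at ωB97M-V/def2-TZVP//B3LYP-D3(BJ)/def2-SVP in the gas phase came out 0.5 kcal/mol too high, which counts as a hit. For the whole step the calculation reaches a reaction energy of -55.9 kcal/mol in electronic energy between the minima at the two ends of the path at ωB97M-V/def2-TZVP//B3LYP-D3(BJ)/def2-SVP in the gas phase.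

Next, the geometry of the saddle point. The bond that ties C1 to the carbonyl carbon runs from C1-C6 at 1.52 Å at the reactant end of the path to C1-C6 at 1.61 Å at the transition state. The forecast of 1.95 Å for C1-C6 came out 0.34 Å too long. On the nitrogen side, the optimised structures run from N8-N5 at 1.24 Å at the reactant end of the path to N8-N5 at 1.81 Å at the transition state. The forecast of 1.60 Å for N8-N5 came out 0.21 Å too short. The new bond to the moving carbon appears with C1-N8 at 2.18 Å and ends with C1-N8 at 1.44 Å at the product end of the path.

That leaves the look of the saddle point as a whole. By bond order is meant the Wiberg bond order in the IAO basis, by charge the IAO charge, at B3LYP-D3(BJ)/def2-SVP. The three bonds that form or break stand at a C1-C6 bond order of 0.75 at the transition state, an N8-N5 bond order of 0.47 and a C1-N8 bond order of 0.16. Beside them come a C6-N8 bond order of 1.45 and an N5-N7 bond order of 2.88. The bond order of N8-N5 at the transition state, 0.47, is smaller than that of C1-C6, 0.75. On the nitrogen that goes off with N7, the calculation sets a charge of 0.36 e on N5 at the reactant end of the path beside a charge of 0.14 e on N5 at the transition state. Counted as progress, N8-N5 has covered 67% of the way to its product bond order, while C1-C6 has covered 21% of the way to its product bond order. For the new bond, C1-N8 has covered 15% of the way to its product bond order. Along the path C1-N8 lags behind N8-N5, and along the path C1-C6 lags behind N8-N5. The three forming and breaking bonds have made 35% of their change in bond order on average at the transition state. The blind forecast that the transition state would be central does not hold: this is an early transition state.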